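`Br[C:3]#[N+:2][O-:8].CC[C:9]#[C:5]C`

Bonds to make, two of them, C3-C5 and O8-C9, and none drawn as broken outright: `Br[C:3]#[N+:2][O-:8].CC[C:9]#[C:5]C>>CC[c:9]1[o:8][n:2][c:3](Br)[c:5]1C`. As drawn, from left to right, this step is a 1,3-dipolar cycloaddition of a nitrile oxide to an alkyne. The left side has two molecules. One is a bromo nitrile oxide: bromine on C3, C3 triple-bonded to N2, N2 formally positive, and O8 on N2, formally negative. The other is an internal alkyne of five carbons, whose triple bond C5-C9 carries a methyl group on C5 and an ethyl group on C9. The right side is one molecule, an isoxazole, with a ring of five atoms running O8, N2, C3, C5, C9 and back to O8. The new C3-C5 bond joins the nitrile oxide carbon to the methyl-bearing alkyne carbon. The new O8-C9 bond joins the oxygen to the ethyl-bearing alkyne carbon. C3-N2 and C5-C9, drawn triple on the left, are ring bonds on the right, as is N2-O8, and the formal charges on N2 and O8 are gone. The geometries come from B3LYP-D3(BJ)/def2-SVP and stay the same at both levels; each reaction energy is taken between the separate, relaxed molecules of the two sides; all energies are electronic energies in the gas phase. This step's reaction energy reads -81.2 kcal/mol at B3LYP/def2-SVP and -88.0 kcal/mol at B3LYP-D3(BJ)/def2-SVP: the reaction energy shifts by -6.8 kcal/mol. Within the class, over 231 counted steps, shifts run from -8.5 kcal/mol to -5.4 kcal/mol in eight cases of ten, with a median of -7.0 kcal/mol; this step, one of those counted, lies inside that span. Given a further step of the class, take 7.0 kcal/mol off its reaction energy at B3LYP/def2-SVP to estimate the one at B3LYP-D3(BJ)/def2-SVP, allowing 1.6 kcal/mol, that span's farthest reach from its median; such a margin covers the move from one level to the other and says nothing of the error left at the second. Applied to this step, the rule turns -81.2 kcal/mol into -88.2 kcal/mol (less 7.0 kcal/mol); at B3LYP-D3(BJ)/def2-SVP the calculation gives -88.0 kcal/mol; the two values lie 0.2 kcal/mol apart, inside the margin.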